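How high is the barrier when this hydrogen passes from sulfur to silicon, and what should I allow for on a next step of the same kind?

Start with the drawing, `CCC(CC)[S@@H+:6][SiH2-:5]>>CCC(CC)[S:6][SiH3:5]`. On S6 sit the hydrogen H6, the silicon Si5 and a carbon bearing two ethyl groups, and S6 carries a formal positive charge; Si5 carries two further hydrogens and a formal negative charge.

As drawn, from left to right, this step is a shift of a hydrogen from sulfur to silicon in the Lewis adduct of a silylene with a single thiol molecule, the second half of the insertion into the S-H bond, computed in the gas phase.

The S6-H6 bond breaks and the Si5-H6 bond forms in the same step. H6 passes between two atoms bonded to each other. The product, `CCC(CC)[S:6][SiH3:5]`, carries no formal charge: S6 bears no hydrogen, and Si5 bears the former H6 as its third hydrogen.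

Geometries from B3LYP-D3(BJ)/def2-SVP; on them electronic energies in the gas phase, barriers from the reactant at its lowest located minimum. This step's barrier reads 15.0 kcal/mol at B3LYP/def2-SVP and 16.3 kcal/mol at B3LYP-D3(BJ)/def2-SVP, a move by +1.3 kcal/mol. Computed alike, 141 steps of its class show a median move of +0.7 kcal/mol; eight of ten are found in the span from -0.7 kcal/mol to +2.0 kcal/mol: this step lies inside that span. The class moves by +0.7 kcal/mol in the median, by less than its allowance; on a single step the median may help or not; take what B3LYP/def2-SVP gives for the barrier of a next step computed alike, add the class's median, and the result estimates the B3LYP-D3(BJ)/def2-SVP barrier within an allowance of 1.4 kcal/mol: eight of ten or more of the counted steps lay inside. If nothing is added, this step's barrier at B3LYP/def2-SVP is 1.3 kcal/mol off the one at B3LYP-D3(BJ)/def2-SVP; the sum comes to 15.7 kcal/mol with the median, 0.6 kcal/mol away: within the allowance. This step is one of the 141 steps counted.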